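`Br[c:1]1o[cH:3][cH:2][cH:7]1.O=C1C=C(F)C(=O)[CH:4]=[CH:8]1`

Two bonds have to be made: C1-C8 forms and C3-C4 forms. Nothing is broken outright. I check the rest against the drawings.

The furan is `Br[c:1]1o[cH:3][cH:2][cH:7]1`. C1 carries the bromine and sits next to the ring oxygen. C3 sits on the other side of that oxygen. Between them run C7 and C2. The quinone is `O=C1C=C(F)C(=O)[CH:4]=[CH:8]1`. Its fluorine stands on one ring double bond. The reacting atoms C4 and C8 belong to the other one, the double bond with two hydrogens.

Now the bookkeeping. C1-C7 drops to a single bond. C2-C3 drops to a single bond. C7-C2 rises to a double bond. C8-C4 drops to a single bond. The product is `O=C1C=C(F)C(=O)[C@H:4]2[C@H:3]3O[C@:1](Br)([CH:7]=[CH:2]3)[C@@H:8]12`, with the oxygen bridging C1 and C3. I accept that and move on.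

At the saddle point the reacting atoms C1, C7, C2, C3, C4 and C8 form a ring of six atoms, and its shape is exo. The saddle point and the minima on both sides were optimised at B3LYP-D3(BJ)/def2-SVP. Every other level is a single point on those geometries.

What is open? How high is the barrier at the geometry's own level? What do the other two levels make of it? What does the reaction energy come to at each?

I need a convention before any energy: the level is B3LYP-D3(BJ)/def2-SVP in the gas phase and the energies are given in electronic energy, unless something else is named; a barrier is counted from the separated molecules.

Barriers now. For this step the barrier in electronic energy above the separated molecules in the gas phase, always with the saddle point and the minima on both sides as optimised at B3LYP-D3(BJ)/def2-SVP, comes to 12.7 kcal/mol at B3LYP-D3(BJ)/def2-SVP, 23.9 kcal/mol at B3LYP/def2-SVP and 14.8 kcal/mol at ωB97X-D/def2-SVP.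

Reaction energies next, in the same order of levels. At the geometry's own level I find a -7.4 kcal/mol reaction energy in electronic energy between the separate, relaxed molecules of the two sides at B3LYP-D3(BJ)/def2-SVP in the gas phase. The second level yields a 3.2 kcal/mol reaction energy in electronic energy between the separate, relaxed molecules of the two sides at B3LYP/def2-SVP//B3LYP-D3(BJ)/def2-SVP in the gas phase. The third level returns a -13.2 kcal/mol reaction energy in electronic energy between the separate, relaxed molecules of the two sides at ωB97X-D/def2-SVP//B3LYP-D3(BJ)/def2-SVP in the gas phase.

Now the shifts against the geometry's own level. On the dispersion term, at B3LYP-D3(BJ)/def2-SVP, in electronic energy, the D3(BJ) dispersion term lowers the barrier, counted from the separated molecules, by 11.1 kcal/mol. For the remaining level, going from B3LYP-D3(BJ)/def2-SVP to ωB97X-D/def2-SVP//B3LYP-D3(BJ)/def2-SVP, in electronic energy in the gas phase, raises the barrier, counted from the separated molecules, by 2.1 kcal/mol.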